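`COc1ccccc1[C:3]#[N+:9][N-:2][C:8](C)=[CH2:4]`

C3-C4 is the new bond you have to make in `COc1ccccc1[C:3]#[N+:9][N-:2][C:8](C)=[CH2:4]>>COc1ccccc1[C:3]1=[N:9][N:2]=[C:8](C)[CH2:4]1`, and you can check atom by atom that no link in that drawing is lost. Follow the chain from one end to the other. C3 is joined to N9 by a triple bond, N9 to N2, N2 to C8, and C8 to the terminal carbon C4 by a double bond. Now read the product side. N2-C8 rises to a double bond. C8-C4 drops to a single bond. C3-N9 is drawn as a double bond there, where the reactant has a triple bond. What about the formal charges? The reactant carries a plus on N9 and a minus on N2, and the product carries none. Count the ring of the product and you reach five atoms.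

What changes from member to member? The group on C3, and nothing else. C8 keeps its methyl group in all four, and C4 carries two hydrogens on both sides of the arrow. Here are the four reactants: the 2-methoxyphenyl member `C=C(C)[N-][N+]#Cc1ccccc1OC`, the propyl member `C=C(C)[N-][N+]#CCCC`, the 4-(methoxycarbonyl)phenyl member `C=C(C)[N-][N+]#Cc1ccc(C(=O)OC)cc1` and the 4-acetylphenyl member `C=C(C)[N-][N+]#Cc1ccc(C(C)=O)cc1`. You can see that the varied group stands directly on one of the two atoms of the new bond.

How do you sort them by what is drawn? Three are phenyl rings, and the propyl group is an open chain of three carbons, joined to C3 through a methylene. Among the phenyl rings, the place of the substituent divides them. The 2-methoxyphenyl member has its methoxy group on the ring carbon next to the one bonded to C3. The other two carry their group on the ring carbon opposite that one, an ester group in one case and an acetyl group in the other.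

That leaves you with open questions. Does the barrier shift with the group on C3? Does the propyl member stand apart from the phenyl rings? Does the place of the substituent show in the number?

Now for the energies: the level is ωB97M-V/def2-TZVP//B3LYP-D3(BJ)/def2-SVP in the gas phase and the energies are given in electronic energy, unless something else is named; a barrier is counted from the reactant at its lowest located minimum. How high is the climb from each reactant to its saddle point? In rising order of the barrier in electronic energy above the reactant at its lowest located minimum at ωB97M-V/def2-TZVP//B3LYP-D3(BJ)/def2-SVP in the gas phase: the 4-(methoxycarbonyl)phenyl member, 13.9 kcal/mol, and the 4-acetylphenyl member, 14.0 kcal/mol, and the propyl member, 14.2 kcal/mol, about the same; the 2-methoxyphenyl member, 15.7 kcal/mol. What you get from those four values is a range of 1.8 kcal/mol between the lowest and the highest value of the barrier in electronic energy above the reactant at its lowest located minimum at ωB97M-V/def2-TZVP//B3LYP-D3(BJ)/def2-SVP in the gas phase in the series. Repeat the count on the energies of the geometry optimisation and you meet a range of 2.0 kcal/mol between the lowest and the highest value of the barrier in electronic energy above the reactant at its lowest located minimum at B3LYP-D3(BJ)/def2-SVP in the gas phase in the series.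

You have a barrier for each member, so what else changes from one to the next? Take one quantity at a time, and begin with the energy of the whole step, from reactant to product. In rising order of the reaction energy in electronic energy between the separate, relaxed molecules of the two sides at ωB97M-V/def2-TZVP//B3LYP-D3(BJ)/def2-SVP in the gas phase: the 4-acetylphenyl member, -52.0 kcal/mol, and the 4-(methoxycarbonyl)phenyl member, -51.9 kcal/mol, about the same; the 2-methoxyphenyl member, -50.1 kcal/mol, and the propyl member, -49.5 kcal/mol, about the same. Set that order beside the barriers yourself.

The next quantity is a single distance. Where does C3-C4 stand at the saddle point? The optimised structures have C3-C4 measuring 2.40 Å at the transition state of the 2-methoxyphenyl member and C3-C4 measuring 2.40 Å at the transition state of the propyl member. The other two have C3-C4 measuring 2.41 Å at the transition state of the 4-(methoxycarbonyl)phenyl member and C3-C4 measuring 2.41 Å at the transition state of the 4-acetylphenyl member.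

One thing remains, the progress of the bonding changes, and for those the bond orders are of Wiberg's kind, in the IAO basis, at B3LYP-D3(BJ)/def2-SVP. How far along the path does the saddle point stand? The transition state is early in all four members.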